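`CCC(=O)[C@H:8](C)[c:4]1[n:1][o:2][c:9](=O)[o:5]1`

Which bonds does this step make and break, and what does each of its two sides contain? Next to the reacting atoms, C8 bears a hydrogen, a methyl group and a propanoyl group, and its fourth bond runs to C4 of a ring: `CCC(=O)[C@H:8](C)[c:4]1[n:1][o:2][c:9](=O)[o:5]1>>CCC(=O)[C@H:8](C)[N:1]=[C:4]=[O:5].O=[C:9]=[O:2]`. As drawn, from left to right, this step is a loss of carbon dioxide from a dioxazolone to an isocyanate (the Lossen type). The left side holds one molecule, `CCC(=O)[C@H:8](C)[c:4]1[n:1][o:2][c:9](=O)[o:5]1`. Its ring has five atoms. Within that ring, C4 stands between N1 and O5, O2 joins N1 to C9, and C9 joins O2 to O5 and carries a carbonyl oxygen outside the ring. The right side holds two molecules. One is the isocyanate `CCC(=O)[C@H:8](C)[N:1]=[C:4]=[O:5]`, a chain in which N1 is bonded to C8 and to C4, and C4 to O5. The other is the carbon dioxide `O=[C:9]=[O:2]`, whose carbon is C9 and whose oxygens are O2 and the former carbonyl oxygen. The new bond is C8-N1, as C8 passes from C4 to N1. Three bonds are gone: C8-C4, N1-O2 and C9-O5. C4-O5 rises to a double bond, and O2-C9 rises to a double bond. C4, which bears C8 on the left, has N1 and O5 as its two neighbours on the right. Only the level of the energy changes: the geometries are those of B3LYP-D3(BJ)/def2-SVP; by reaction energy is meant the difference between the separate, relaxed molecules of the two sides; the comparison is of electronic energies in the gas phase. At B3LYP-D3(BJ)/def2-SVP this step's reaction energy is -42.3 kcal/mol; at ωB97M-V/def2-TZVP it is -39.5 kcal/mol; that is a shift of +2.8 kcal/mol. Over 256 counted steps of this class, the shift has its median at +3.1 kcal/mol; +2.8 kcal/mol to +3.5 kcal/mol holds eight of ten; this step is among those counted and lies at the lower end of that span. On a further step of the class, its reaction energy at B3LYP-D3(BJ)/def2-SVP plus 3.1 kcal/mol stands for the one at ωB97M-V/def2-TZVP, with a margin of 0.4 kcal/mol, as far as that span reaches from the median; the margin is on the shift between the two levels alone, not on how accurate either level is. Worked on this step, -42.3 kcal/mol plus 3.1 kcal/mol makes -39.2 kcal/mol; the calculation at ωB97M-V/def2-TZVP has -39.5 kcal/mol, 0.3 kcal/mol away, inside the margin.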